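`CO[C:3]([O:4][C@@H:5](c1ccccc1Cl)[CH:2]=[CH2:6])=[CH2:1]`

C3 bears a methoxy group, is bonded to O4 and holds the methylene end C1 by a double bond. C5, on the other side of O4, bears an ortho-chlorophenyl ring and the vinyl group of C2 and C6, with C6 as its methylene end.

The step as drawn: `CO[C:3]([O:4][C@@H:5](c1ccccc1Cl)[CH:2]=[CH2:6])=[CH2:1]>>CO[C:3](=[O:4])[CH2:1][CH2:6]/[CH:2]=[CH:5]\c1ccccc1Cl`.

As drawn, from left to right, this step is a Claisen-type [3,3]-sigmatropic rearrangement of an allyl vinyl or allyl aryl ether, sulfide or amine.

C1-C6 forms and O4-C5 breaks. C3-O4 rises to a double bond, and so does C5-C2, while C1-C3 and C2-C6 each drop to a single bond. The product has an ester group, and its C2-C5 double bond is drawn cis, with the aryl ring on the same side as the chain. At the saddle point the reacting atoms form a ring of six atoms, a chair.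

From the structures one would expect a reactive system. The forecaster reasoned that C1 would be electron rich and would speed the formation of C1-C6. The aryl group on C5 should stabilise developing positive character and the forming double bond. The barrier was expected to sit clearly below that of a bare allyl vinyl ether. The forecaster argued that the cis product would need a pseudoaxial aryl group. That penalty should push the barrier back up by some amount. For the reaction energy, the forecaster judged that forming the ester carbonyl would make the step strongly downhill. The less conjugated cis product should trim that a little.

Now the energies. What follows is electronic energy at ωB97M-V/def2-TZVP on geometries from B3LYP-D3(BJ)/def2-SVP in the gas phase, with each barrier counted from the reactant at its lowest located minimum, wherever nothing else is named.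

The bare electronic energy comes first, and the calculation lands on a barrier that comes to 27.1 kcal/mol in electronic energy above the reactant at its lowest located minimum at ωB97M-V/def2-TZVP//B3LYP-D3(BJ)/def2-SVP in the gas phase. The blind forecast of 24.0 kcal/mol for the barrier in electronic energy above the reactant at its lowest located minimum at ωB97M-V/def2-TZVP//B3LYP-D3(BJ)/def2-SVP in the gas phase was 3.1 kcal/mol too low.

Zero-point energy comes in next, with a barrier that comes to 26.0 kcal/mol in electronic energy with zero-point energy above the reactant at its lowest located minimum at ωB97M-V/def2-TZVP//B3LYP-D3(BJ)/def2-SVP in the gas phase. The enthalpy of activation is the difference in enthalpy between the saddle point and the reactant: electronic energy plus zero-point and thermal energy, with the pressure-volume term. Enthalpy itself gives a barrier that comes to 25.6 kcal/mol in enthalpy above the reactant at its lowest located minimum at ωB97M-V/def2-TZVP//B3LYP-D3(BJ)/def2-SVP in the gas phase. In free energy, the harmonic treatment gives a barrier that comes to 27.7 kcal/mol in free energy (harmonic, 1 atm) above the reactant at its lowest located minimum at ωB97M-V/def2-TZVP//B3LYP-D3(BJ)/def2-SVP in the gas phase. Moving the standard state brings a barrier that comes to 27.7 kcal/mol in free energy (harmonic, 1 M) above the reactant at its lowest located minimum at ωB97M-V/def2-TZVP//B3LYP-D3(BJ)/def2-SVP in the gas phase. Low modes handled after Grimme give a barrier that comes to 26.8 kcal/mol in free energy (low modes after Grimme, 1 atm) above the reactant at its lowest located minimum at ωB97M-V/def2-TZVP//B3LYP-D3(BJ)/def2-SVP in the gas phase. With both changes in place, the entry is a barrier that comes to 26.8 kcal/mol in free energy (low modes after Grimme, 1 M) above the reactant at its lowest located minimum at ωB97M-V/def2-TZVP//B3LYP-D3(BJ)/def2-SVP in the gas phase.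

Next, the same geometries under other functionals. One set of structures, the saddle point and the minima on both sides as optimised at B3LYP-D3(BJ)/def2-SVP, gives a barrier in electronic energy above the reactant at its lowest located minimum in the gas phase of 20.4 kcal/mol at B3LYP-D3(BJ)/def2-SVP, 22.8 kcal/mol at B3LYP/6-31G(d), 23.6 kcal/mol at PBE0-D3(BJ)/def2-SVP and 27.1 kcal/mol at ωB97M-V/def2-TZVP. Taking the shifts one at a time, in electronic energy in the gas phase, the change from B3LYP-D3(BJ)/def2-SVP to B3LYP/6-31G(d)//B3LYP-D3(BJ)/def2-SVP raises the barrier, counted from the reactant at its lowest located minimum, by 2.4 kcal/mol. The other entry: in electronic energy in the gas phase, the change from B3LYP-D3(BJ)/def2-SVP to PBE0-D3(BJ)/def2-SVP//B3LYP-D3(BJ)/def2-SVP raises the barrier, counted from the reactant at its lowest located minimum, by 3.2 kcal/mol.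

Solvent comes last. The barrier, counted from the reactant at its lowest located minimum, moves by 0.7 kcal/mol on the way from the gas phase into a conductor-like polarizable continuum model of acetonitrile, at B3LYP-D3(BJ)/def2-SVP, in electronic energy: the two values count as about the same. The companion entry: the barrier, counted from the reactant at its lowest located minimum, moves by 0.4 kcal/mol on the way from the gas phase into the SMD (solvation model based on density) continuum model of acetonitrile, at B3LYP-D3(BJ)/def2-SVP, in electronic energy: the two values count as about the same. On switching the solvent, the barrier, counted from the reactant at its lowest located minimum, moves by 0.3 kcal/mol on the way from the gas phase into a conductor-like polarizable continuum model of toluene, at B3LYP-D3(BJ)/def2-SVP, in electronic energy: the two values count as about the same. With the second model again, the barrier, counted from the reactant at its lowest located minimum, moves by 0.3 kcal/mol on the way from the gas phase into the SMD (solvation model based on density) continuum model of toluene, at B3LYP-D3(BJ)/def2-SVP, in electronic energy: the two values count as about the same.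

Where does the step lead? The path ends with a -47.1 kcal/mol reaction energy in electronic energy between the minima at the two ends of the path at B3LYP-D3(BJ)/def2-SVP in the gas phase. Its two ends also carry a -46.7 kcal/mol reaction energy in electronic energy between the minima at the two ends of the path at ωB97M-V/def2-TZVP//B3LYP-D3(BJ)/def2-SVP in the gas phase. Another count brings a -37.3 kcal/mol reaction energy in electronic energy between the reactant and the product, each at its lowest located minimum at ωB97M-V/def2-TZVP//B3LYP-D3(BJ)/def2-SVP in the gas phase. The blind forecast of -26.0 kcal/mol for the reaction energy in electronic energy between the reactant and the product, each at its lowest located minimum at ωB97M-V/def2-TZVP//B3LYP-D3(BJ)/def2-SVP in the gas phase was 11.3 kcal/mol too high.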